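How far does the barrier of this step move when I change the level of theory?

Good question, and we can take it slowly, beginning with the drawing: `CC1(C)[CH:9]=[CH:4][CH:1]=[CH:2]1.c1ccc([CH:6]=[S:7])cc1>>CC1(C)[C@H:9]2[CH:4]=[CH:1][C@@H:2]1[S:7][C@H:6]2c1ccccc1`. On the left stands `CC1(C)[CH:9]=[CH:4][CH:1]=[CH:2]1`, a five-membered ring. C9 and C2 are the two ends of its diene, and each of them sits next to the ring carbon that carries two methyl groups. The partner is `[S:7]=[CH:6]c1ccccc1`: C6 carries a phenyl group and one hydrogen, and it is double-bonded to S7.

Now compare the two sides of the drawing. Two bonds form, C9-C6 and C2-S7. C9-C4 and C1-C2 drop to single bonds, C4-C1 rises to a double bond, and C6-S7 drops to a single bond. The step drawn here, read from left to right, is a hetero-Diels-Alder reaction of a diene with a thiocarbonyl compound.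

The saddle point and the minima on both sides were optimised at B3LYP-D3(BJ)/def2-SVP. At that saddle point the reacting atoms form a ring of six atoms, and its shape is exo, with the phenyl group as the reference group. Every other level here is a single point on those same structures.

That leaves three things open. What does leaving the geometry's own level do to the barrier? How high is the barrier at each level? And what happens to the reaction energy?

The setting, unless another is named: electronic energy, B3LYP-D3(BJ)/def2-SVP, the gas phase, with a barrier measured from the separated molecules.

Take the shifts one at a time. Set against B3LYP-D3(BJ)/def2-SVP, M06-2X/def2-TZVP//B3LYP-D3(BJ)/def2-SVP raises the barrier, counted from the separated molecules, by 5.0 kcal/mol; both barriers are in electronic energy in the gas phase. Next comes the remaining level: set against B3LYP-D3(BJ)/def2-SVP, ωB97X-D/def2-SVP//B3LYP-D3(BJ)/def2-SVP raises the barrier, counted from the separated molecules, by 4.6 kcal/mol; both barriers are in electronic energy in the gas phase.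

Now for the barriers themselves, with the geometry's own level at the head of the line. One set of structures, the saddle point and the minima on both sides as optimised at B3LYP-D3(BJ)/def2-SVP, gives a barrier in electronic energy above the separated molecules in the gas phase of 6.5 kcal/mol at B3LYP-D3(BJ)/def2-SVP, 11.5 kcal/mol at M06-2X/def2-TZVP and 11.1 kcal/mol at ωB97X-D/def2-SVP.

The last question concerns the two ends of the path. At the geometry's own level, the calculation arrives at a reaction energy that comes to -22.2 kcal/mol in electronic energy between the separate, relaxed molecules of the two sides at B3LYP-D3(BJ)/def2-SVP in the gas phase. The single point with the triple-zeta basis set gives a reaction energy that comes to -22.7 kcal/mol in electronic energy between the separate, relaxed molecules of the two sides at M06-2X/def2-TZVP//B3LYP-D3(BJ)/def2-SVP in the gas phase. The remaining single point yields a reaction energy that comes to -27.3 kcal/mol in electronic energy between the separate, relaxed molecules of the two sides at ωB97X-D/def2-SVP//B3LYP-D3(BJ)/def2-SVP in the gas phase.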